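`C=C[N:2]=[N+:9]=[N-:3].COC(=O)CC[C:4]#[CH:8]>>C=C[n:2]1[n:9][n:3][cH:8][c:4]1CCC(=O)OC`

`C=C[N:2]=[N+:9]=[N-:3].C1COC(C[C:4]#[CH:8])O1>>C=C[n:2]1[n:9][n:3][cH:8][c:4]1CC1OCCO1`

Read from left to right, both reactions drawn here are of one class: each is a 1,3-dipolar cycloaddition of an azide to an alkyne.

Same in both the (methoxycarbonyl)methyl member and the 1,3-dioxolan-2-yl member: the azide, vinyl azide, with its chain of three nitrogens N2, N9 and N3. N2 carries the vinyl group, N9 is the central nitrogen with the formal plus charge, and N3 is the terminal nitrogen with the formal minus charge. The partner in each is a terminal alkyne: C8 carries the hydrogen, C4 carries a methylene carbon. Two bonds form, N2-C4 and N3-C8, and the drawing breaks none; the triple bond between C4 and C8 ends up inside the new ring. What differs is the group on that methylene carbon. In the (methoxycarbonyl)methyl member it is a second methylene carrying a methyl ester; in the 1,3-dioxolan-2-yl member it is a five-membered ring with two oxygens, attached through the carbon bonded to both of them. Either way the changed group stands neither on a reacting atom nor next to one: one methylene carbon separates it from C4. Each product is a triazole, a five-membered ring of N2, N9, N3, C8 and C4, with the vinyl group on N2 and the chain on C4.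

The numbers compared are electronic energies at B3LYP-D3(BJ)/def2-SVP; either member's barrier starts from the separated molecules; at 1.0 kcal/mol or less a gap counts as too close to call; both media use one set of geometries, optimised in the gas phase.

The (methoxycarbonyl)methyl member's barrier stands at 12.6 kcal/mol and the 1,3-dioxolan-2-yl member's at 11.5 kcal/mol in the gas phase; the gap is 1.1 kcal/mol, and the lower barrier is the 1,3-dioxolan-2-yl member's.

In a conductor-like polarizable continuum model of acetonitrile one finds a barrier of 15.0 kcal/mol for the (methoxycarbonyl)methyl member and of 14.1 kcal/mol for the 1,3-dioxolan-2-yl member; the gap, 0.9 kcal/mol, is too close to call.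

From the gas phase to the conductor-like model of acetonitrile the (methoxycarbonyl)methyl member's barrier moves by +2.4 kcal/mol and the 1,3-dioxolan-2-yl member's by +2.6 kcal/mol; with its sign, as the 1,3-dioxolan-2-yl member's barrier less the (methoxycarbonyl)methyl member's, the gap reads -1.1 kcal/mol and then -0.9 kcal/mol: a move of 0.2 kcal/mol.

With 420 pairs of 327 reactions of this class counted, 2.0 kcal/mol is the median size of a barrier's move and 0.3 kcal/mol that of a gap's; eight of ten gaps move by 0.8 kcal/mol or less; among the 226 pairs with a called gap in the gas phase the order is the same in the conductor-like model of acetonitrile for 185, the other way round for none and too close to call for 41; this pair is among those counted.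

Should a further pair of this class come up, take the gap in the gas phase as the estimate of the gap in the conductor-like model of acetonitrile, usually to within 0.8 kcal/mol; a single barrier is another matter: its median move, 2.0 kcal/mol, is at least twice the gap's, 0.3 kcal/mol; what is counted is what the change of medium does to a pair's gap, not the error of the continuum model.

Worked on this pair: a move of 0.2 kcal/mol, within the allowance of 0.8 kcal/mol; the pair's order, called in the gas phase, comes too close to call in the conductor-like model of acetonitrile.

How often such an estimate holds was counted on some computed cases of the class; for further cases it may hold less often.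

With the geometries unchanged, a better level, ωB97M-V/def2-TZVP, gives gas-phase barriers of 19.7 kcal/mol for the (methoxycarbonyl)methyl member and 19.1 kcal/mol for the 1,3-dioxolan-2-yl member.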